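Look at `[CH2:5]=[CH:1][O:3][CH2:8]/[CH:4]=[CH:7]/C1OCCO1` as drawn and start at C7. That carbon carries a cyclic acetal, a five-membered ring with two oxygens, and a trans double bond joins it to C4. Next to C4 comes the methylene carbon C8, which holds O3. What stands on the other side of O3? A vinyl group: C1, double-bonded to the terminal methylene C5. Apart from the acetal, the chain C7, C4, C8, O3, C1, C5 bears hydrogens alone.

What has to happen in this chain? Its two ends join: C5-C7 forms and O3-C8 breaks. C1-O3 rises to a double bond, C8-C4 rises to a double bond, and C5-C1 and C4-C7 each drop to a single bond. With labels, the step reads `C1COC(/[CH:7]=[CH:4]/[CH2:8][O:3][CH:1]=[CH2:5])O1>>C1COC([C@@H:7]([CH2:5][CH:1]=[O:3])[CH:4]=[CH2:8])O1`. You arrive at `[CH2:8]=[CH:4][C@H:7]([CH2:5][CH:1]=[O:3])C1OCCO1`, an aldehyde in which C7 holds the acetal, a vinyl group and the carbon arm ending in the aldehyde carbon C1.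

Where, then, is the fork? Both paths make and break exactly these bonds. They go by two names: in the transition state the reacting atoms form a ring of six atoms, a boat on one path and a chair on the other.

What would you guess from the drawing alone? The forecaster reasoned that the chair would keep the two ends of the array staggered. It expected that the partial bonds at C5-C7 and O3-C8 would avoid eclipsing there. It thought that the boat would set the two fragments face to face and bring the hydrogens on C4 and C1 close together. The two partial bonds would be eclipsed in the boat, at a cost in energy. The acetal on C7 should sit pseudo-equatorial in the chair and point away from the array. In the boat that group would be forced toward C1 and C5. The forecaster assumed that the acetal oxygens would act alike on both paths. It reasoned that the fold itself would dominate the difference. The forecaster expected that the chair path would have the lower barrier, and that the gap would be a clear one.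

The level is ωB97M-V/def2-TZVP//B3LYP-D3(BJ)/def2-SVP in the gas phase and the energies are given in electronic energy, unless something else is named; a barrier is counted from the reactant at its lowest located minimum. On the two barriers: the blind forecast that the chair path would have the lower barrier holds: the barrier in electronic energy above the reactant at its lowest located minimum at ωB97M-V/def2-TZVP//B3LYP-D3(BJ)/def2-SVP in the gas phase on the chair path, 32.9 kcal/mol, is lower than that on the boat path, 38.6 kcal/mol. The blind forecast of 5.0 kcal/mol for the gap by which the chair path would lie below the other, both barriers taken in electronic energy above the reactant at its lowest located minimum at ωB97M-V/def2-TZVP//B3LYP-D3(BJ)/def2-SVP in the gas phase, came out 0.7 kcal/mol too small, which counts as a hit.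

What does the calculation make of the fork? The chair path is favoured over the boat path, of the paths computed, and the barrier in electronic energy above the reactant at its lowest located minimum at ωB97M-V/def2-TZVP//B3LYP-D3(BJ)/def2-SVP in the gas phase of the chair path lies 5.7 kcal/mol below that of the boat path.

And the end of the road? Both paths arrive at `C=C[C@H](CC=O)C1OCCO1`. For the two sides of the step, the reaction energy in electronic energy between the separate, relaxed molecules of the two sides at ωB97M-V/def2-TZVP//B3LYP-D3(BJ)/def2-SVP in the gas phase on the boat path, -19.9 kcal/mol, and that on the chair path, -19.9 kcal/mol, are about the same.

Now step into the transition states. Before you read any bond there, take one convention: the charges are IAO charges and the bond orders are of Wiberg's kind, in the IAO basis, at B3LYP-D3(BJ)/def2-SVP. Where on the path do these structures stand? The transition state is central in both paths. Which of the two bonds has moved on more? At the boat transition state, C5-C7 is less advanced than O3-C8, and O3-C8 has made 58% of its change in bond order at the boat transition state. Now the other path: at the chair transition state, C5-C7 is less advanced than O3-C8, and O3-C8 has made 52% of its change in bond order at the chair transition state.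

What can you set side by side? Across several features, the two paths are about the same in the share of its change in bond order that C5-C7 has made, the charge on C5, the charge on O3, the charge on C8 and the charge on C7, all at the transition state. One difference stands at O3-C8: the share of its change in bond order that O3-C8 has made at the boat transition state, 58%, is larger than that at the chair transition state, 52%.

Your last look goes to the method behind the geometries, and there the barrier in electronic energy above the reactant at its lowest located minimum at B3LYP-D3(BJ)/def2-SVP in the gas phase on the chair path, 27.6 kcal/mol, is lower than that on the boat path, 32.9 kcal/mol.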